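`[H]/N=C\[N@+:2]1(O)[CH-:1][C@H:9]1C`

N2-C9 and C1-C9 are the bonds to look at in `[H]/N=C\[N@+:2]1(O)[CH-:1][C@H:9]1C>>[H]/N=C\[N:2](O)/[CH:1]=[CH:9]\C`. The class of this step gathers steps that start from one molecule, drawn from a public data set and recomputed alike, in each of which, as here, a carbon-nitrogen bond breaks and a carbon-carbon single bond becomes a double bond. Of a structure only the changing bonds, and which of them have an atom in common, decide on membership; 10 non-hydrogen atoms is the largest member's size.

What is the reactant? It is a three-membered ring of N2, C1 and C9, neutral overall, with two formal charges on neighbouring ring atoms. N2 carries the positive charge and C1 the negative one.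

What sits on these ring atoms? Beyond its two ring bonds, N2 bears a hydroxyl group and the carbon of an imine unit, a carbon with one hydrogen that is doubly bonded to a nitrogen with one hydrogen. C1 bears one hydrogen. C9 bears one hydrogen and a methyl group. N2 and C9 are both drawn as stereocentres.

Which bonds change? N2-C9 breaks, and the ring opens. C1-C9 rises to a double bond.

What is new in the product? It is an open chain with a double bond between C1 and C9, drawn with N2 and the methyl group cis across it. N2 is now neutral and bears three single bonds, C1 is neutral and bears N2 and its hydrogen, and C9 bears its methyl group and its hydrogen.

Barriers from the minimum at the reactant end of the path, in electronic energy, in the gas phase, on geometries optimised at B3LYP-D3(BJ)/def2-SVP. This step's barrier reads 7.5 kcal/mol at B3LYP/def2-SVP and 7.7 kcal/mol at B3LYP-D3(BJ)/def2-SVP, a move by +0.2 kcal/mol. In its class, 87 steps computed alike, the same change comes to +0.2 kcal/mol in the median and to between -0.1 kcal/mol and +0.5 kcal/mol in eight of ten: this step lies inside that span. The class's median move is small, +0.2 kcal/mol, so it is the allowance that counts; what carries over to a next step computed alike is the barrier at B3LYP/def2-SVP plus the class's median, with an allowance of 0.3 kcal/mol, as an estimate of the barrier at B3LYP-D3(BJ)/def2-SVP: of the steps counted, eight of ten or more bear that out. This step's own barriers, 7.5 kcal/mol at B3LYP/def2-SVP and 7.7 kcal/mol at B3LYP-D3(BJ)/def2-SVP, differ by 0.2 kcal/mol; the class's median added gives a sum of 7.7 kcal/mol, 0.0 kcal/mol away: within the allowance. This step is itself among the 87 steps counted.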